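`C[C:2](=[O:6])[C:7](c1ncco1)=[C:3]=[O:5].CS(=O)(=O)/[N:10]=[CH:4]/C>>CS(=O)(=O)[N:10]1[C:3](=[O:5])[C:7](c2ncco2)=[C:2](C)[O:6][C@H:4]1C`

`CC[C:7](=[C:3]=[O:5])[C:2](C)=[O:6].CS(=O)(=O)/[N:10]=[CH:4]/C>>CC[C:7]1=[C:2](C)[O:6][C@@H:4](C)[N:10](S(C)(=O)=O)[C:3]1=[O:5]`

Taken from left to right as drawn, each of the two reactions is a [4+2] cycloaddition of an alpha-oxoketene with an imine to a 2,3-dihydro-1,3-oxazin-4-one.

The single change between the two members is the group on C7: an oxazol-2-yl ring, bonded through its carbon between oxygen and nitrogen, in the oxazol-2-yl member, and an ethyl group, bonded through its methylene carbon, in the ethyl member. Left-hand side of each reaction: two molecules. One is the oxoketene, where C7 carries that group, an acetyl group (C2 with O6 and a methyl) and the ketene carbon C3. The other is the same imine in both members, with N10 carrying a methanesulfonyl group, C4 carrying a hydrogen and a methyl group, and a double bond between N10 and C4. Right-hand side: one molecule with a six-membered ring. The ring runs N10, C3, C7, C2, O6, C4 and back to N10. The new bonds are O6-C4 and C3-N10. No bond is gone outright. O6-C2 drops to a single bond, as do C7-C3 and C4-N10, and C2-C7 rises to a double bond. The changed group sits on C7 on both sides, and C7 is itself an atom whose bonds change, at C7-C3 and C2-C7. On the right it is a substituent on the ring. The new bond C3-N10 starts at the neighbouring atom C3, and O6-C4 is further off, on the far side of C2.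

The same structures, those optimised at B3LYP-D3(BJ)/def2-SVP, are used at both levels; reaction energies are ranked with their signs, the more negative being the lower, and not ranked at 1.0 kcal/mol or less apart; either member's reaction energy is a difference between the separate, relaxed molecules of the two sides: right-hand side less left-hand side; gas phase and electronic energy are common to the four reaction energies.

At M06-2X/def2-TZVP the oxazol-2-yl member shows a reaction energy of -34.3 kcal/mol, the ethyl member one of -35.1 kcal/mol: too close to call, the difference being 0.8 kcal/mol.

Taken at ωB97M-V/def2-TZVP, the reaction energy is -33.3 kcal/mol in the oxazol-2-yl member's case and -34.4 kcal/mol in the ethyl member's; the ethyl member's reaction energy is the lower of the two, by 1.1 kcal/mol.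

Run the ethyl member's reaction forwards and the oxazol-2-yl member's backwards, on paper: the energy of that exchange is the ethyl member's reaction energy less the oxazol-2-yl member's.

As the level changes, the oxazol-2-yl member's reaction energy shifts by +1.0 kcal/mol, the ethyl member's by +0.7 kcal/mol; that takes the difference from -0.8 kcal/mol to -1.1 kcal/mol: a change of 0.3 kcal/mol.

For this class the count runs over 40 pairs, which draw on 35 reactions: one reaction energy shifts by 0.9 kcal/mol and a pair's difference by 0.4 kcal/mol (median sizes); in eight pairs out of ten the difference changes by 0.6 kcal/mol at most; 30 pairs can be ranked at M06-2X/def2-TZVP, and at ωB97M-V/def2-TZVP the ranking is unchanged in 28, reversed in none and lost, as too close, in 2; this pair is one of the pairs counted for the class.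

On a further pair from this class, no correction is applied: the difference at M06-2X/def2-TZVP is taken over at ωB97M-V/def2-TZVP, and eight times out of ten that misses by 0.6 kcal/mol or less; of the 30 ranked pairs the ranking survives in 28; single reaction energies are shifted at least twice as much, 0.9 kcal/mol against 0.4 kcal/mol in the median; the counts compare one setting with the other and give no verdict on either level.

Carried over unchanged, this pair's difference would be off by 0.3 kcal/mol, within the 0.6 kcal/mol allowed; no ranking can be given at M06-2X/def2-TZVP; at ωB97M-V/def2-TZVP the ethyl member is the lower.

How often such an estimate holds was counted on some computed cases of the class; for further cases it may hold less often.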